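Here is today's step, and I want you to read it from the structures alone: `C/[CH:6]=[N:2]\[C:5](C)(C)[C:9](N)=O>>C/[CH:6]=[N+:2](/[C:9](N)=O)[C-:5](C)C`. The forecaster thought of it as a shift inside one molecule, with the amide carbon C9 moving from C5 over to the neighbouring N2. Check that against the drawing. On the left, C5 carries two methyl groups, N2 and C9, and N2 is doubly bonded to C6. On the right, C9 is bonded to N2, N2 bears a formal positive charge and C5 bears a formal negative charge. So C9-N2 forms and C5-C9 breaks.

What would you make of that negative charge? The forecaster reasoned that the product would be a zwitterion, but mistook it for an iminium nitrogen paired with a bare alkyl carbanion, when it is really a conjugated azomethine ylide. The forecaster argued, wrongly, that C5 would have no stabilizing group to help; in fact the neighbouring iminium stabilizes the negative charge, which is shared with C6. The forecaster reasoned that this product should lie very far above the neutral reactant. And what should the saddle point look like? The forecaster concluded that so uphill a profile would give a late transition state, one close to the product. The forecaster pictured C5-C9 nearly severed and C9-N2 already well formed, with C9 displaced toward nitrogen. The forecaster expected C5-C9 to be stretched well beyond a normal single bond, and C9-N2 should be only modestly longer than its final bond. The forecaster judged that the barrier should come mainly from the cost of creating that supposedly unstabilized carbanion.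

Now open the calculation. What follows is electronic energy at ωB97M-V/def2-TZVP on geometries from B3LYP-D3(BJ)/def2-SVP in the gas phase wherever nothing else is named, with each barrier counted from the minimum at the reactant end of the path. Start with the two ends of the path, where the calculation gives a 43.4 kcal/mol reaction energy in electronic energy between the minima at the two ends of the path at ωB97M-V/def2-TZVP//B3LYP-D3(BJ)/def2-SVP in the gas phase. How high is the climb? The path crosses a barrier of 67.2 kcal/mol in electronic energy above the minimum at the reactant end of the path at ωB97M-V/def2-TZVP//B3LYP-D3(BJ)/def2-SVP in the gas phase. The blind forecast of 65.0 kcal/mol for the barrier in electronic energy above the minimum at the reactant end of the path at ωB97M-V/def2-TZVP//B3LYP-D3(BJ)/def2-SVP in the gas phase was 2.2 kcal/mol too low.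

What kind of point is this saddle? It carries a single imaginary frequency of 411i cm-1. Of the stretching of the two forming and breaking bonds in the imaginary mode, C5-C9 makes up 86%. Take the breaking bond next. The optimised structures have C5-C9 at 1.56 Å at the reactant end of the path and C5-C9 at 1.89 Å at the transition state. The forecast of 2.05 Å for C5-C9 was 0.16 Å too long. On the nitrogen side, you find C9-N2 at 1.48 Å at the product end of the path and C9-N2 at 1.53 Å at the transition state. The forecast of 1.75 Å for C9-N2 was 0.22 Å too long.

What about the charges and the bond orders? Charges are IAO charges and bond orders are Wiberg bond orders in the IAO basis, at B3LYP-D3(BJ)/def2-SVP. At nitrogen you read -0.29 e on N2 at the reactant end of the path and -0.11 e on N2 at the transition state. The carbon left behind has 0.09 e on C5 at the reactant end of the path and 0.00 e on C5 at the transition state. The moving carbon has 0.42 e on C9 at the reactant end of the path and 0.47 e on C9 at the transition state.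

How far have the bonds come? The saddle point has C9-N2 with a bond order of 0.74 and C5-C9 with a bond order of 0.42. The two bonds that change in computed order alone, though the drawing gives each the same order on both sides, show C5-N2 with a bond order of 1.03 and C6-N2 with a bond order of 1.54. C9-N2 stands at 82% of its change in bond order, and C5-C9 stands at 54% of its change in bond order. At the transition state, C9-N2 is further along than C5-C9. On average the two forming and breaking bonds stand at 68% of their change in bond order at the transition state. The step has a synchronicity of 0.80 at the transition state, and along the path the bonds change in one stage. Where on the path, then, does the saddle point lie? The blind forecast that the transition state would be late holds: the saddle point is late.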